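Let us put the step on the board and start with what sits on the reacting atoms: `CC[c:8]1o[cH:3][cH:1][cH:4]1.Clc1ccccc1[CH:2]=[O:7]>>CC[C@@:8]12O[C@@H:3]([CH:1]=[CH:4]1)[C@H:2](c1ccccc1Cl)[O:7]2`. C8 carries the ethyl group and is bonded to the ring oxygen. C3 is bonded to that same ring oxygen and carries only a hydrogen. C2 is the aldehyde carbon, with its own hydrogen and a benzene ring that has a chlorine on the neighbouring ring position, and O7 is the oxygen doubly bonded to C2.

The step drawn here, read from left to right, is a hetero-Diels-Alder reaction of a diene with a heterodienophile.

Looking across the arrow, C3-C2 forms and C8-O7 forms, so C2 and O7 bridge C3 and C8. C2-O7 drops to a single bond, and C1-C4 rises to a double bond. In the transition state the reacting atoms form a ring of six atoms, in the exo arrangement.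

How high should this climb be? The forecaster reasoned that the five-membered ring would have to give up its special stabilization. It reasoned that the strong, polar carbonyl double bond would resist a neutral partner in the absence of an acid catalyst. The chlorine was thought to help C2 slightly. The forecaster concluded that these costs would raise the barrier.

And how should the energy of the whole step come out? The forecaster reasoned that two new single bonds in place of two double bonds would pay back energy. It argued that the lost ring stabilization would eat into that gain. It argued that the lost conjugation between the carbonyl group and the benzene ring should do the same. The tension of the bridged skeleton should add to that cost. The forecaster concluded that a net release of electronic energy should remain.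

Before any value, we fix the terms: what follows is electronic energy at ωB97M-V/def2-TZVP on geometries from B3LYP-D3(BJ)/def2-SVP in the gas phase, with each barrier counted from the separated molecules, wherever nothing else is named.

The height of the saddle point comes next. The blind forecast of 27.0 kcal/mol for the barrier in electronic energy above the separated molecules at ωB97M-V/def2-TZVP//B3LYP-D3(BJ)/def2-SVP in the gas phase proved 7.6 kcal/mol too high. The calculation gives a barrier of 19.4 kcal/mol above the separated molecules, in electronic energy at ωB97M-V/def2-TZVP//B3LYP-D3(BJ)/def2-SVP in the gas phase.

We keep these geometries and swap the method. Level after level on the same structures (the saddle point and the minima on both sides, from B3LYP-D3(BJ)/def2-SVP), the barrier in electronic energy above the separated molecules in the gas phase reads 19.3 kcal/mol at B3LYP-D3(BJ)/def2-SVP, 22.7 kcal/mol at B3LYP-D3(BJ)/def2-TZVP, 15.1 kcal/mol at PBE0-D3(BJ)/def2-SVP, 21.1 kcal/mol at ωB97X-D/6-311+G(d,p) and 19.4 kcal/mol at ωB97M-V/def2-TZVP. Against the method that made the geometries, in electronic energy in the gas phase, the change from B3LYP-D3(BJ)/def2-SVP to B3LYP-D3(BJ)/def2-TZVP//B3LYP-D3(BJ)/def2-SVP raises the barrier, counted from the separated molecules, by 3.4 kcal/mol. Now the second comparison: in electronic energy in the gas phase, the change from B3LYP-D3(BJ)/def2-SVP to PBE0-D3(BJ)/def2-SVP//B3LYP-D3(BJ)/def2-SVP lowers the barrier, counted from the separated molecules, by 4.2 kcal/mol. And for the third, in electronic energy in the gas phase, the change from B3LYP-D3(BJ)/def2-SVP to ωB97X-D/6-311+G(d,p)//B3LYP-D3(BJ)/def2-SVP raises the barrier, counted from the separated molecules, by 1.8 kcal/mol.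

Now to where the step leads. For the energy of the whole step, the blind forecast of -5.0 kcal/mol for the reaction energy in electronic energy between the separate, relaxed molecules of the two sides at ωB97M-V/def2-TZVP//B3LYP-D3(BJ)/def2-SVP in the gas phase proved 3.7 kcal/mol too low. The step has a reaction energy that comes to -1.3 kcal/mol between the separate, relaxed molecules of the two sides, in electronic energy at ωB97M-V/def2-TZVP//B3LYP-D3(BJ)/def2-SVP in the gas phase. The calculation finds a reaction energy that comes to 5.9 kcal/mol between the minima at the two ends of the path, in electronic energy at ωB97M-V/def2-TZVP//B3LYP-D3(BJ)/def2-SVP in the gas phase. We get a reaction energy that comes to 14.1 kcal/mol between the minima at the two ends of the path, in electronic energy at B3LYP-D3(BJ)/def2-SVP in the gas phase.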